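`FC(F)(F)[C:5]([CH:8]=[C:9]=[O:10])=[O:1].[CH2:4]=[O:6]>>FC(F)(F)[C:5]1=[CH:8][C:9](=[O:10])[O:6][CH2:4][O:1]1`

`Clc1ccc([C:5]([CH:8]=[C:9]=[O:10])=[O:1])cc1.[CH2:4]=[O:6]>>Clc1ccc([C:5]2=[CH:8][C:9](=[O:10])[O:6][CH2:4][O:1]2)cc1`

Taken from left to right as drawn, the one reaction is a [4+2] cycloaddition of an alpha-oxoketene with a carbonyl compound to a 1,3-dioxin-4-one and so is the other.

Only change between the two structures: the group on C5, trifluoromethyl in the trifluoromethyl member and 4-chlorophenyl in the 4-chlorophenyl member. Left-hand side, each member: an alpha-oxoketene, with ketone carbon C5 double-bonded to O1 and joined to the ketene chain C8, C9, O10, plus formaldehyde, with carbon C4 and oxygen O6. Right-hand side, each member: one molecule. It contains a six-membered ring with two oxygens in it. Reading round that ring from O1: C4, O6, C9, C8, C5, back to O1, with O10 as the carbonyl oxygen on C9. Bonds new on the right, same for both members: O1-C4 forms and C9-O6 forms. O1-C5, C8-C9 and C4-O6 each drops to a single bond, and C5-C8 rises to a double bond. On the left the group sits on C5 as the ketone carbon; on the right it sits on C5 as a ring carbon. Either way it is directly on an atom whose bonds change. In the trifluoromethyl member the attached atom is the carbon carrying the three fluorines. In the 4-chlorophenyl member it is a benzene ring carbon, and the chlorine stands para to it, further off from the changing bonds.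

Reactants and products keep their gas-phase structures, and the solvent model is applied to these in a single-point calculation; both reaction energies are defined alike: the difference between the separate, relaxed molecules of the two sides, with the left-hand side subtracted; a difference of 1.0 kcal/mol or less is too close to call; above that, the lower reaction energy is the more negative or less positive one; only the medium changes; the reaction energies stay electronic and at B3LYP-D3(BJ)/def2-SVP.

Taken in the gas phase, the reaction energy is -35.2 kcal/mol in the trifluoromethyl member's case and -36.7 kcal/mol in the 4-chlorophenyl member's; the 4-chlorophenyl member's reaction energy is the lower of the two, by 1.5 kcal/mol.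

In a conductor-like polarizable continuum model of toluene the trifluoromethyl member shows a reaction energy of -34.6 kcal/mol, the 4-chlorophenyl member one of -36.2 kcal/mol: a difference of 1.6 kcal/mol, and the 4-chlorophenyl member lies lower.

The 4-chlorophenyl member's reaction energy less the trifluoromethyl member's equals the energy of an exchange on paper, in which the 4-chlorophenyl member's reaction runs forwards and the trifluoromethyl member's backwards.

The trifluoromethyl member's reaction energy shifts by +0.6 kcal/mol between the gas phase and the conductor-like model of toluene; the 4-chlorophenyl member's shifts by +0.5 kcal/mol; the difference between the two changes by 0.1 kcal/mol, from -1.5 kcal/mol to -1.6 kcal/mol.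

In this class, where 824 pairs of 468 reactions are counted, by size, reaction energies shift by 0.9 kcal/mol in the median and differences change by 0.3 kcal/mol; eight in ten differences change by no more than 0.6 kcal/mol; for the 551 pairs that can be ranked in the gas phase, the ranking in the conductor-like model of toluene is the same in 524, reversed in none and too close to call in 27; this pair was itself counted.

Looking ahead to the next pair of this class, estimate the difference in the conductor-like model of toluene by the one in the gas phase; eight times out of ten the two lie within 0.6 kcal/mol; the ranking is kept in 524 of 551 ranked pairs; the 0.3 kcal/mol of a difference compares with 0.9 kcal/mol for a reaction energy on its own: at least double; the 0.6 kcal/mol reflects how the differences scatter, not how accurate the continuum model is.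

In this pair the difference changes by 0.1 kcal/mol, within the rule's 0.6 kcal/mol; in the gas phase as in the conductor-like model of toluene, the lower reaction energy belongs to the 4-chlorophenyl member.

How often such an estimate holds was counted on some computed cases of the class; for further cases it may hold less often.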